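In `C/[N:2]=[N+:9](\C)[N-:7]C(=O)C(F)F.Cl[C:5]#[CH:3]>>C[N:2]1[N:9](C)[N:7](C(=O)C(F)F)[C:5](Cl)=[CH:3]1`, the azimine `C/[N:2]=[N+:9](\C)[N-:7]C(=O)C(F)F` bears a methyl group on each of N2 and N9 and a difluoroacetyl group on N7, while the alkyne `[CH:3]#[C:5]Cl` bears chlorine on C5 and hydrogen on C3. The step drawn here, read from left to right, is a 1,3-dipolar cycloaddition of an azimine to an alkyne. The azimine is drawn as a chain of three nitrogens, N2, N9 and N7, with a formal positive charge on N9, a formal negative charge on N7, and a double bond between N2 and N9. In the alkyne, C3-C5 is a triple bond. The product `C[N:2]1[CH:3]=[C:5](Cl)[N:7](C(=O)C(F)F)[N:9]1C` is one molecule with no formal charges as drawn, and it holds a ring of five atoms: N2, N9, N7, C5 and C3. Two bonds are new on this side: N2-C3 forms between the nitrogen with the methyl group at the end of the chain and the carbon with the hydrogen, and N7-C5 forms between the acylated nitrogen and the carbon with the chlorine. No bond is drawn as gone. N2-N9 drops to a single bond, and C3-C5 drops from a triple to a double bond. Both reaction energies are taken between the separate, relaxed molecules of the two sides, the reactant side's energy being taken off the product side's; the level is B3LYP-D3(BJ)/def2-SVP in the gas phase, for geometries and harmonic frequencies too; in this class two molecules become one. The correction of this step is +3.8 kcal/mol: its reaction energy is -66.2 kcal/mol in electronic energy and -62.4 kcal/mol with zero-point energy. Zero-point energy is what vibrations hold even at absolute zero; two molecules end as one, so free motion has turned into further vibrations, and the product side holds more zero-point energy. Taking every class together, over 22,029 computed steps in which two molecules become one, none larger than 28 non-hydrogen atoms, the corrections have their median at +4.5 kcal/mol; +3.4 kcal/mol to +5.6 kcal/mol holds four in five; for a step whose class is not counted, that gives: electronic reaction energy plus 4.5 kcal/mol, margin 1.1 kcal/mol. That margin comes from the classes counted, most of them cycloadditions, and holds less often outside them. Set apart as this class, 413 counted steps show a median correction of +4.1 kcal/mol, with +3.6 kcal/mol to +4.5 kcal/mol for four in five; this step's own correction lies inside that range. To estimate the reaction energy with zero-point energy of a further step of this class, add 4.1 kcal/mol to its electronic reaction energy and allow 0.5 kcal/mol (how far that range reaches from its median); neither margin says how accurate a reaction energy is at this level: each measures the spread of the correction. This step by the coarser rule: -61.7 kcal/mol, against -62.4 kcal/mol from the calculation, a gap of 0.7 kcal/mol, inside that rule's margin of 1.1 kcal/mol. The class's rule on this step: -66.2 kcal/mol plus 4.1 kcal/mol gives -62.1 kcal/mol, 0.3 kcal/mol from the computed -62.4 kcal/mol, inside the class's margin of 0.5 kcal/mol; of the two the class's rule lands nearer. B3LYP-D3(BJ)/def2-SVP puts this step's electronic reaction energy too low: on the same geometries ωB97M-V/def2-TZVP gives -63.7 kcal/mol.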